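A: What has to happen to the bonds in `C=[C:5]1C[CH:3]1[C:2](=[O:7])[NH2:1]>>C=[C:5](C[CH:3]=[C:2]=[O:7])[NH2:1]`, and what do two kinds of calculation give for its barrier?

B: C5-N1 has to be made, and C3-C5 and C2-N1 have to be broken. This step is classed by the bonds that change in it: a carbon-nitrogen bond forms, a carbon-carbon bond breaks, a carbon-nitrogen bond breaks and a carbon-carbon single bond becomes a double bond; the other members are steps that start from one molecule, taken from two public data sets and computed anew, that share this pattern. Of a structure only the changing bonds, and which of them have an atom in common, decide on membership; 10 non-hydrogen atoms is the largest member's size. Now the molecules themselves. The reactant is a primary amide on a three-membered carbon ring, and that ring consists of C3, C5 and one methylene carbon. C3 bears one hydrogen and the amide carbon C2. C2 carries O7 through a double bond and N1 through a single bond, and N1 carries two hydrogens. C5 bears no hydrogen; its substituent is an exocyclic methylene group, joined by a double bond. The product is an open chain with two new features. C5 now bears the amino group, so N1 has passed from the carbonyl carbon to the former ring carbon. At the other end of the chain stands a ketene: C3-C2 rises to a double bond, C3 bears one hydrogen and the chain's methylene carbon, and C2 has lost its nitrogen. Electronic energies in the gas phase, barriers from the minimum at the reactant end of the path; both levels on geometries from B3LYP-D3(BJ)/def2-SVP. Between B3LYP-D3(BJ)/def2-SVP and ωB97M-V/def2-TZVP this step's barrier moves by +2.8 kcal/mol: from 62.7 kcal/mol to 65.5 kcal/mol. Eight of ten of the 419 steps of its class computed alike show a move between +0.7 kcal/mol and +7.7 kcal/mol, with a median of +3.8 kcal/mol: this step lies inside that span. Here the allowance outweighs the class's median move, +3.8 kcal/mol; for a next step computed alike expect the barrier at ωB97M-V/def2-TZVP within 3.9 kcal/mol of its barrier at B3LYP-D3(BJ)/def2-SVP plus the class's median: in the class itself that held for eight of ten or more of the steps. Taken as it is, this step's barrier at B3LYP-D3(BJ)/def2-SVP misses the one at ωB97M-V/def2-TZVP by 2.8 kcal/mol; adding the median gives 66.5 kcal/mol and leaves 1.0 kcal/mol: within the allowance. This step belongs to the 419 steps counted.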